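`CC(=O)[CH:1]=[N+:8]=[N-:7].C/[CH:3]=[CH:6]/[N+](=O)[O-]`

The bonds change within a ring of five atoms: C1, N8 and N7 from one molecule, C6 and C3 from the other. To name the two molecules, partner A is `CC(=O)[CH:1]=[N+:8]=[N-:7]`, which bears C1, N7 and N8, and partner B is `C/[CH:3]=[CH:6]/[N+](=O)[O-]`, which bears C3 and C6. In partner A, C1 carries an acetyl group and one hydrogen, and is drawn with a double bond to N8, which bears the formal positive charge; the terminal N7 bears the negative one. In partner B, C3 carries a methyl group and C6 a nitro group, on opposite sides of the double bond.

Two new bonds are needed to close the ring. C1-C3 forms between the acetyl-bearing carbon and the methyl-bearing carbon. N7-C6 forms between the terminal nitrogen and the nitro-bearing carbon. Within the fragments, C1-N8 drops to a single bond and C3-C6 drops to a single bond, while the two nitrogens remain joined by a double bond in the drawn product. The product is a five-membered ring with three stereocentres.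

What remains open from the drawing? How long are the two forming bonds at the saddle point, which of them has come further, which partner supplies the electrons, and how high is the climb?

The optimised transition state, with the acetyl carbonyl group s-trans to the reacting double bond beside it, has lengths of 2.09 Å for C1-C3 and 2.31 Å for N7-C6 at the transition state. For the extent of bonding, bond orders are Wiberg bond orders in the IAO basis, at B3LYP-D3(BJ)/def2-SVP. On that scale the bond order of C1-C3 at the transition state, 0.44, is larger than that of N7-C6, 0.27. Expressed as progress, C1-C3 stands at 45% of its change in bond order at the transition state, and N7-C6 stands at 28% of its change in bond order. In short, at the transition state, N7-C6 is less advanced than C1-C3. As to the form of the path, the path has a single stage, and the saddle point is early.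

Which frontier orbital pair lies closer in energy? Among the two possible pairings, the gap from the HOMO of partner A to the LUMO of partner B at B3LYP-D3(BJ)/def2-SVP, 4.4 eV, is smaller than the gap from the HOMO of partner B to the LUMO of partner A at B3LYP-D3(BJ)/def2-SVP, 5.8 eV.

What does it cost to bring each molecule into the shape it has at the saddle point? Before any energy is quoted, the convention: the level is ωB97M-V/def2-TZVP//B3LYP-D3(BJ)/def2-SVP in the gas phase and the energies are given in electronic energy, unless something else is named; a barrier is counted from the separated molecules. In the distortion analysis, the electronic distortion energy of partner A at B3LYP-D3(BJ)/def2-SVP in the gas phase, 22.1 kcal/mol, is larger than that of partner B, 11.7 kcal/mol. Against this cost stands an electronic interaction energy of -24.0 kcal/mol between the two distorted partners at the transition state at B3LYP-D3(BJ)/def2-SVP in the gas phase.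

How high, then, is the climb? The computed result is a barrier of 13.7 kcal/mol in electronic energy above the separated molecules at ωB97M-V/def2-TZVP//B3LYP-D3(BJ)/def2-SVP in the gas phase. The step ends at the closed ring with a reaction energy of -29.2 kcal/mol in electronic energy between the separate, relaxed molecules of the two sides at ωB97M-V/def2-TZVP//B3LYP-D3(BJ)/def2-SVP in the gas phase.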